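Four rival paths start from the same two molecules, `C/[N+:7]([CH2-:1])=[CH:3]/C` and `COC[CH:4]=[CH2:2]`, and they differ in how these two are joined. In the dipole, N7 stands between the methylene end C1 and C3, which bears a methyl group; N7 carries a formal positive charge and C1 a formal negative one. In the alkene, C4 bears the methoxymethyl group and C2 is the unsubstituted end of the double bond. Two carbon-carbon bonds form on every path, and the ends can be paired in two ways. Pairing C3 with C2 and C1 with C4 keeps the substituted carbons apart, as drawn in `C/[N+:7]([CH2-:1])=[CH:3]/C.COC[CH:4]=[CH2:2]>>COC[C@H:4]1[CH2:1][N:7](C)[C@@H:3](C)[CH2:2]1`. Pairing C3 with C4 and C1 with C2 bonds the substituted carbons to each other, as drawn in `C/[N+:7]([CH2-:1])=[CH:3]/C.COC[CH:4]=[CH2:2]>>COC[C@H:4]1[C@H:3](C)[N:7](C)[CH2:1][CH2:2]1`. In both pairings, C3-N7 drops to a single bond and C2-C4 drops to a single bond.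

Each pairing also comes in an exo and an endo form, named by the methoxymethyl group. The four products are therefore `COC[C@@H]1C[C@H](C)N(C)C1` from the exo substituted carbons apart path, `COC[C@@H]1CCN(C)[C@H]1C` from the endo substituted carbons bonded path, `COC[C@H]1C[C@H](C)N(C)C1` from the endo substituted carbons apart path and `COC[C@@H]1CCN(C)[C@@H]1C` from the exo substituted carbons bonded path. Three questions are open. How far have the two new bonds come at each transition state? How high is each barrier? Does the pairing, or the exo or endo form, separate the paths?

Two conventions apply to what comes next: the charges are IAO charges and the bond orders are of Wiberg's kind, in the IAO basis, at B3LYP-D3(BJ)/def2-SVP. Also, unless something else is named, barriers are counted from the separated molecules and given in electronic energy, in the gas phase, at ωB97M-V/def2-TZVP//B3LYP-D3(BJ)/def2-SVP.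

Take the exo substituted carbons apart path. In the optimised structure of its transition state, the reacting atoms form a ring of five atoms, with C3-C2 at 2.49 Å and C1-C4 at 2.49 Å at the transition state of the exo substituted carbons apart path, and C3-C2 and C1-C4 are about equally far along at the transition state of the exo substituted carbons apart path. The calculation gives this path a -0.1 kcal/mol barrier in electronic energy above the separated molecules at ωB97M-V/def2-TZVP//B3LYP-D3(BJ)/def2-SVP in the gas phase on the exo substituted carbons apart path.

The endo substituted carbons bonded path makes the other pair of bonds. Its saddle point has C3-C4 at 2.44 Å and C1-C2 at 2.44 Å at the transition state of the endo substituted carbons bonded path; at the transition state of the endo substituted carbons bonded path, C1-C2 and C3-C4 are about equally far along. This path comes to a -0.2 kcal/mol barrier in electronic energy above the separated molecules at ωB97M-V/def2-TZVP//B3LYP-D3(BJ)/def2-SVP in the gas phase on the endo substituted carbons bonded path.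

The endo form of the apart pairing has C3-C2 at 2.44 Å and C1-C4 at 2.51 Å at the transition state of the endo substituted carbons apart path, and C3-C2 and C1-C4 are about equally far along at the transition state of the endo substituted carbons apart path. Its energy is a 0.6 kcal/mol barrier in electronic energy above the separated molecules at ωB97M-V/def2-TZVP//B3LYP-D3(BJ)/def2-SVP in the gas phase on the endo substituted carbons apart path.

The exo form of the bonded pairing has C3-C4 at 2.48 Å and C1-C2 at 2.46 Å at the transition state of the exo substituted carbons bonded path, and C1-C2 and C3-C4 are about equally far along at the transition state of the exo substituted carbons bonded path. In the calculation it shows a 1.0 kcal/mol barrier in electronic energy above the separated molecules at ωB97M-V/def2-TZVP//B3LYP-D3(BJ)/def2-SVP in the gas phase on the exo substituted carbons bonded path.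

How do these barriers stand against one another? The barrier in electronic energy above the separated molecules at ωB97M-V/def2-TZVP//B3LYP-D3(BJ)/def2-SVP in the gas phase of the exo substituted carbons apart path and that of the endo substituted carbons bonded path lie 0.1 kcal/mol apart, which counts as about the same. The endo substituted carbons bonded path and the exo substituted carbons apart path lie too close to name a winner. The remaining two paths enter by direct comparison. The barrier in electronic energy above the separated molecules at ωB97M-V/def2-TZVP//B3LYP-D3(BJ)/def2-SVP in the gas phase on the endo substituted carbons apart path, 0.6 kcal/mol, and that on the exo substituted carbons apart path, -0.1 kcal/mol, are about the same. The barrier in electronic energy above the separated molecules at ωB97M-V/def2-TZVP//B3LYP-D3(BJ)/def2-SVP in the gas phase on the exo substituted carbons bonded path, 1.0 kcal/mol, is higher than that on the exo substituted carbons apart path, -0.1 kcal/mol. Going from the endo substituted carbons bonded path to the exo substituted carbons bonded path raises the barrier in electronic energy above the separated molecules at ωB97M-V/def2-TZVP//B3LYP-D3(BJ)/def2-SVP in the gas phase by 1.2 kcal/mol, from -0.2 kcal/mol to 1.0 kcal/mol. Across the four paths one finds a range of 1.2 kcal/mol between the lowest and the highest value of the barrier in electronic energy above the separated molecules at ωB97M-V/def2-TZVP//B3LYP-D3(BJ)/def2-SVP in the gas phase in the series.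

What do the transition states look like side by side? The transition state is early in all four paths. Within a single path, how do the two forming distances compare? C3-C2 at the transition state of the endo substituted carbons apart path, 2.44 Å, is shorter than C1-C4, 2.51 Å. C3-C4 at the transition state of the exo substituted carbons bonded path, 2.48 Å, and C1-C2, 2.46 Å, are about the same.

Which charges do the alkene carbons carry? On one of the two paths named in the verdict, the calculation has C2 with a charge of -0.33 e at the transition state of the exo substituted carbons apart path and C4 with a charge of -0.17 e. On the other stand C2 with a charge of -0.32 e at the transition state of the endo substituted carbons bonded path and C4 with a charge of -0.20 e.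

Now the reaction energies. In rising order of the reaction energy in electronic energy between the separate, relaxed molecules of the two sides at ωB97M-V/def2-TZVP//B3LYP-D3(BJ)/def2-SVP in the gas phase: the endo substituted carbons bonded path, -73.5 kcal/mol, and the exo substituted carbons apart path, -73.3 kcal/mol, and the endo substituted carbons apart path, -73.2 kcal/mol, about the same; the exo substituted carbons bonded path, -70.7 kcal/mol.

The level used for the geometries gives its own values for that pair. There, the calculation has a -4.1 kcal/mol barrier in electronic energy above the separated molecules at B3LYP-D3(BJ)/def2-SVP in the gas phase on the endo substituted carbons bonded path. Beside it stands a -4.4 kcal/mol barrier in electronic energy above the separated molecules at B3LYP-D3(BJ)/def2-SVP in the gas phase on the exo substituted carbons apart path.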